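The question is which bonds change in the step `C[C:1](=N)[CH3:7].CC(O)[NH2:8]>>[H]/N=[C:1](\C)[NH:8]C(C)O.[CH4:7]`, and what barrier the calculation gives for it at each of two levels of theory. One molecule as drawn is the imine of acetone, `C[C:1]([CH3:7])=N`: C1 is doubly bonded to a nitrogen that bears one hydrogen, and C1 also carries two methyl groups, one of which is C7 with its three hydrogens. The other molecule is an amino alcohol, `CC([NH2:8])O`: N8 is an amino nitrogen bearing H8, a second hydrogen and a carbon, and that carbon carries a hydroxyl group and a methyl group. In this step a carbon-hydrogen bond forms, a carbon-nitrogen bond forms, a carbon-carbon bond breaks and a hydrogen-nitrogen bond breaks; the steps of its class, steps that start from two molecules, taken from a public data set and computed anew, all share this pattern of bonds between the same elements. Of a structure only the changing bonds, and which of them have an atom in common, decide on membership; 10 non-hydrogen atoms is the largest member's size. Between the named atoms, C7-C1 breaks, N8-H8 breaks, N8-C1 forms and H8-C7 forms. At the saddle point the reacting atoms C1, C7, H8 and N8 form a ring of four atoms. The products are the amidine `[H]/N=[C:1](\C)[NH:8]C(C)O`, in which C1 now bears N8 in place of C7 and N8 now bears C1 in place of H8, and methane, `[CH4:7]`, in which C7 now bears the former H8. On geometries from B3LYP-D3(BJ)/def2-SVP throughout: electronic energies in the gas phase, with barriers from the separated molecules. The barrier of this step: 72.4 kcal/mol at B3LYP/def2-SVP; 64.9 kcal/mol at B3LYP-D3(BJ)/def2-SVP; the move, -7.5 kcal/mol. The class's own record, 90 steps computed alike: a median move of -6.2 kcal/mol, eight of ten from -7.7 kcal/mol to -4.5 kcal/mol: this step lies inside that span. The barrier at B3LYP-D3(BJ)/def2-SVP of a next step computed alike is estimated by its barrier at B3LYP/def2-SVP with the class's median added, give or take 1.7 kcal/mol: the sum lay that near in eight of ten or more of the steps counted. Taken as it is, this step's barrier at B3LYP/def2-SVP misses the one at B3LYP-D3(BJ)/def2-SVP by 7.5 kcal/mol; adding the median gives 66.2 kcal/mol and leaves 1.3 kcal/mol: within the allowance. This step is itself among the 90 steps counted.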